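Read as drawn, the reactions `C[N:1]=[N+:8]=[N-:4].c1coc([C:6]#[CH:9])n1>>C[n:1]1[n:8][n:4][c:6](-c2ncco2)[cH:9]1` and `CS(=O)(=O)[N:1]=[N+:8]=[N-:4].c1coc([C:6]#[CH:9])n1>>CS(=O)(=O)[n:1]1[n:8][n:4][c:6](-c2ncco2)[cH:9]1` differ in one place: the group on N1 of the azide. The atom bound to N1 is a methyl carbon in the methyl member and a sulfur in the methylsulfonyl member, and that sulfur bears two oxygens and a methyl group of its own. The alkyne partner `[CH:9]#[C:6]c1ncco1` is common to both. Its terminal carbon C9 carries a hydrogen, and its inner carbon C6 carries the oxazole ring, attached through the ring carbon that lies between oxygen and nitrogen. Two bonds form, N1-C9 and N4-C6, and a five-membered ring of three nitrogens and two carbons closes, as in `C[n:1]1[cH:9][c:6](-c2ncco2)[n:4][n:8]1`. The varied group stands directly on an atom that gains a bond, while N4, at the other end of the azide chain, lies two bonds away from N1 through N8.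

Three questions stand open. What does the exchange on N1 do to the barrier? Does it reach only the bond at the substituted atom, or also the bond at the other end of the azide? And what happens to the charge on the two terminal nitrogens at the transition state?

Here the level is ωB97M-V/def2-TZVP//B3LYP-D3(BJ)/def2-SVP in the gas phase, energies are told in electronic energy and a barrier is measured from the separated molecules, save where something else is named. For this pair of azides, from the methylsulfonyl member to the methyl member the barrier in electronic energy above the separated molecules at ωB97M-V/def2-TZVP//B3LYP-D3(BJ)/def2-SVP in the gas phase goes down by 1.8 kcal/mol, from 20.3 kcal/mol to 18.5 kcal/mol. Beside that figure, the barrier in electronic energy above the separated molecules at B3LYP-D3(BJ)/def2-SVP in the gas phase for the methyl member, 13.6 kcal/mol, is lower than that for the methylsulfonyl member, 14.9 kcal/mol.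

Now the two transition states, taken one at a time. Charges are IAO charges and bond orders are Wiberg bond orders in the IAO basis, at B3LYP-D3(BJ)/def2-SVP. In each member the reacting atoms N1, N8, N4, C6 and C9 form a ring of five atoms. The bond at the changed atom is N1-C9, and its partner at the other end of the azide is N4-C6. Which of the two has come further in each member? At the transition state of the methylsulfonyl member, N1-C9 and N4-C6 are about equally far along, and N1-C9 and N4-C6 are about equally far along at the transition state of the methyl member. The transition state is early in both members. Set side by side, the two members are about the same in the share of its change in bond order that N1-C9 has made, the share of its change in bond order that N4-C6 has made, the charge on C9 and the charge on C6, all at the transition state.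

The step ends in the closed ring, and there the reaction energy in electronic energy between the separate, relaxed molecules of the two sides at ωB97M-V/def2-TZVP//B3LYP-D3(BJ)/def2-SVP in the gas phase for the methylsulfonyl member, -68.9 kcal/mol, is higher than that for the methyl member, -79.3 kcal/mol.

Then the charges on the two terminal nitrogens. At N1, the atom that carries the group, the charge on N1 at the transition state of the methyl member, -0.19 e, is more positive than that at the transition state of the methylsulfonyl member, -0.43 e. At N4, at the other end of the azide, the charge on N4 at the transition state of the methylsulfonyl member, -0.10 e, is more positive than that at the transition state of the methyl member, -0.14 e.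

Does the charge on N4 at the transition state go along with the barrier here?

In this pair the lower barrier in electronic energy above the separated molecules at ωB97M-V/def2-TZVP//B3LYP-D3(BJ)/def2-SVP in the gas phase goes with the more negative charge on N4 at the transition state.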